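I stand at the reactant end of the path. Every bond is still as drawn on the left. I have two molecules side by side, `CCCCO` and `CC(C)(Br)C=O`. Let me write the whole step with its labels: `CCC[CH2:7][OH:8].CC(C)(Br)[CH:3]=[O:9]>>CCC[CH:7]=[O:8].CC(C)(Br)[CH2:3][OH:9]`. As drawn, from left to right, this step is an uncatalysed transfer of two hydrogens from an alcohol to a carbonyl group.

I take the left partner now. C7 ends a chain of four carbons. It carries O8, and O8 carries H8. C7 also carries H7. Now the right partner. C3 is double-bonded to O9, and C3 is bonded to a carbon that holds the bromine and two methyl groups. I compare the two sides atom by atom. H7 starts on C7 and ends on C3. H8 starts on O8 and ends on O9. That settles the drawn changes. H7-C7 breaks and O8-H8 breaks. H7-C3 forms and H8-O9 forms. C7-O8 rises to a double bond. C3-O9 drops to a single bond. So each partner trades with the other: the alcohol gives up two hydrogens, and the carbonyl group takes them.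

Energies come next, and I fix their terms. The level is B3LYP-D3(BJ)/def2-SVP in the gas phase, the energies are given in electronic energy and a barrier is counted from the complex of the two partners, unless something else is named. By bond order is meant the Wiberg bond order in the IAO basis, by charge the IAO charge.

I begin with the two hydrogens, H7 and H8, and the atoms they must reach, C3 and O9. 1% into the stretch of the path in which the bonds change, the electronic energy at B3LYP-D3(BJ)/def2-SVP in the gas phase stands at 10.8 kcal/mol above the complex of the two partners; H7-C3 is 1.89 Å long (bond order 0.06), H8-O9 is 1.72 Å long (0.08), H7-C7 is 1.11 Å long (0.87), O8-H8 is 0.97 Å long (0.79).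

Where does the transition state lie? The transition state comes at 51% of the stretch of the path in which the bonds change. How high does the calculation put it? The climb there comes out as a barrier that comes to 27.2 kcal/mol above the complex of the two partners, in electronic energy at B3LYP-D3(BJ)/def2-SVP in the gas phase. Beside that stands a barrier that comes to 30.7 kcal/mol above the complex of the two partners, in electronic energy at ωB97M-V/def2-TZVP//B3LYP-D3(BJ)/def2-SVP in the gas phase.

How far along are the bonds at that point? At the transition state the four forming and breaking bonds stand, on average, at 49% of their change in bond order; under 40% counts as early and over 60% as late, so it is central; the per cent of the stretch measures something else, the place on the way.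

And the two bonds that break, H7-C7 and O8-H8: do they change together, or one after the other? Along the path H7-C7 and O8-H8 change together.

I go on past the transition state and look again at H7 and H8. 75% into the stretch of the path in which the bonds change, the electronic energy at B3LYP-D3(BJ)/def2-SVP in the gas phase stands at 14.5 kcal/mol above the complex of the two partners; H7-C3 is 1.11 Å long (bond order 0.82), H8-O9 is 0.99 Å long (0.70), H7-C7 is 1.66 Å long (0.11), O8-H8 is 1.48 Å long (0.17).

At 75% of that stretch the path is not yet at its end: the energy there lies 17.6 kcal/mol above the minimum at the product end of the path. The calculation closes on a reaction energy of -3.1 kcal/mol between the minima at the two ends of the path, in electronic energy at B3LYP-D3(BJ)/def2-SVP in the gas phase.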